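The case is a single step: `C(=O)c1c(nc2s[c:7]([Cl:9])cn12)-c1ccc(cc1)C#N.c1cc[c:4](cc1)[O-:5]>>[c:7]1(cn2c(C=O)c(-c3ccc(cc3)C#N)nc2s1)[O:5][c:4]1ccccc1.[Cl-:9]`. The forecaster pictured a substitution in which the phenoxide oxygen O5 attacks the chlorine-bearing carbon C7 while chloride leaves.

In the substrate, two five-membered rings share a carbon and a nitrogen. C7 is bonded to sulfur, to Cl9 and to a ring carbon bearing hydrogen. The aldehyde group and the cyanophenyl ring stand on the other five-membered ring. In the phenoxide, O5 is bonded to C4 and carries the negative charge. As drawn, C7-O5 forms and C7-Cl9 breaks.

The forecaster reasoned that the anion would first bind to the neutral bicycle through contacts with ring hydrogens. It expected the barrier to include the loss of some of that binding. The forecaster judged the activation to be moderate. It thought that attack at C7 would push charge mainly onto the neighbouring ring carbon. The forecaster argued that the aldehyde and cyanophenyl groups would withdraw electrons from the fused system, but that neither would be placed to accept that charge directly. It thought the adjacent sulfur would offer some stabilisation, and it expected the bridgehead nitrogen to help inductively. The forecaster reasoned that no strong acceptor would sit ortho or para in the classical sense and that chloride would be a good leaving group. It concluded that a single concerted transition state was most likely, with at most a very shallow adduct. The forecaster thought the soft, delocalised oxygen of phenoxide would add to the barrier. At the saddle point, a carbon-oxygen bond should be well developed but clearly longer than a normal single bond. The carbon-chlorine bond should be stretched, with limited charge storage in the ring.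

The drawing shows an attack by an anionic nucleophile on a halogen-bearing aromatic carbon. The geometries and energies were computed with a neural network potential, OrbMol v2. Counting starts at the complex of both partners, with gas-phase electronic energy, unless noted.

How large is the barrier? The computation returns a 15.5 kcal/mol barrier. The blind guess of 21.0 kcal/mol for the barrier ended up 5.5 kcal/mol too high. The step as a whole carries a reaction energy of -15.0 kcal/mol from one end of the path to the other, where the products stay together as one complex. The barrier belongs to one initial conformer.

The bonds at the saddle point come next. Charges and Wiberg bond orders are those of GFN2-xTB. The computed structure has a bond order of 0.63 for C7-O5 at the saddle and a bond order of 0.92 for C7-Cl9, along with a bond order of 1.11 for C4-O5. Charge has moved between the partners: the phenoxide has given up charge at the saddle point, and the substrate has taken up charge at the transition state.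

Two lengths describe the attack of the oxygen: C7-O5 measuring 1.35 Å at the product end and C7-O5 measuring 1.67 Å at the transition state. The forecast of 1.80 Å for C7-O5 ended up 0.13 Å too long. The other changing bond shows C7-Cl9 of length 1.71 Å at the reactant end and C7-Cl9 measuring 1.79 Å in the transition state. The forecast of 2.05 Å for C7-Cl9 proved 0.26 Å too long. The potential approximates ωB97M-V/def2-TZVPD. A shift fitted to DFT on related steps lowered the energy of the saddle point by three tenths of a kcal/mol.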